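Start with what sits on the atoms that will react. The azide `COC[N:4]=[N+:6]=[N-:8]` carries a methoxymethyl group on N4, N6 stands in the middle of the chain, and N8 is the bare end, with no group on it. The alkene `COB(OC)/[CH:7]=[CH:3]/C` has a methyl group on C3 and, on C7, a boron atom holding two methoxy groups. Each alkene carbon also keeps one hydrogen. Both ends of the azide are open to either alkene carbon, and the two partners can meet in two orientations.

One orientation is drawn in `COC[N:4]=[N+:6]=[N-:8].COB(OC)/[CH:7]=[CH:3]/C>>COC[N:4]1[N:6]=[N:8][C@@H:7](B(OC)OC)[C@@H:3]1C`. Here N4-C3 and N8-C7 form: the methyl-bearing carbon ends up at the substituted nitrogen and the boron-bearing carbon at the terminal one, and the product is `COCN1N=N[C@@H](B(OC)OC)[C@@H]1C`. The other orientation is `COC[N:4]=[N+:6]=[N-:8].COB(OC)/[CH:7]=[CH:3]/C>>COC[N:4]1[N:6]=[N:8][C@H:3](C)[C@H:7]1B(OC)OC`. Here N4-C7 and N8-C3 form: the methyl-bearing carbon sits at the terminal nitrogen, and the product is `COC[N:4]1[N:6]=[N:8][C@H:3](C)[C@H:7]1B(OC)OC`. Both products are rings of five atoms, three nitrogens in a row and two carbons, and they carry the same groups in different places. In both, N4-N6 drops to a single bond, and the alkene bond between C3 and C7 drops to a single bond.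

The drawings leave several things open. How long are the new bonds at each transition state? How high is each barrier above the two starting molecules, and which path has the lower one? Where do the two transition states differ? A chemist who wants one of these rings and not its partner needs those answers.

Bond orders are Wiberg bond orders in the IAO basis and charges are IAO charges, at B3LYP-D3(BJ)/def2-SVP. Take the path with the methyl-bearing carbon at the substituted nitrogen. Its optimised saddle point has 2.09 Å for N4-C3 and 2.23 Å for N8-C7 at the transition state of the methyl-bearing carbon at substituted nitrogen path. On how the two new bonds compare, at the transition state of the methyl-bearing carbon at substituted nitrogen path, N4-C3 and N8-C7 are about equally far along. Now the other path, where the partners meet the other way round. Its saddle point has 2.17 Å for N4-C7 and 2.08 Å for N8-C3 at the transition state of the methyl-bearing carbon at terminal nitrogen path. For the pair of paths, the transition state is early in both paths.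

Next come the heights, and both paths start from the same two molecules. Unless the sentence names something else, read every energy as electronic energy at ωB97M-V/def2-TZVP on geometries from B3LYP-D3(BJ)/def2-SVP in the gas phase and every barrier as measured from the separated molecules. Between the two orientations, going from the methyl-bearing carbon at terminal nitrogen path to the methyl-bearing carbon at substituted nitrogen path lowers the barrier in electronic energy above the separated molecules at ωB97M-V/def2-TZVP//B3LYP-D3(BJ)/def2-SVP in the gas phase by 4.1 kcal/mol, from 19.0 kcal/mol to 14.9 kcal/mol. On these barriers, the methyl-bearing carbon at substituted nitrogen path is favoured over the methyl-bearing carbon at terminal nitrogen path, of the paths computed.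

Do the two rings differ in energy? The reaction energy in electronic energy between the separate, relaxed molecules of the two sides at ωB97M-V/def2-TZVP//B3LYP-D3(BJ)/def2-SVP in the gas phase on the methyl-bearing carbon at terminal nitrogen path, -31.2 kcal/mol, and that on the methyl-bearing carbon at substituted nitrogen path, -31.2 kcal/mol, are about the same.

Where do the two saddle points differ in charge? Start with N4, the nitrogen that carries the methoxymethyl group on both paths. Here, the charge on N4 at the transition state of the methyl-bearing carbon at terminal nitrogen path, -0.21 e, and that at the transition state of the methyl-bearing carbon at substituted nitrogen path, -0.22 e, are about the same. Then the bare end of the azide, N8. For this atom, the charge on N8 at the transition state of the methyl-bearing carbon at terminal nitrogen path, -0.19 e, is more negative than that at the transition state of the methyl-bearing carbon at substituted nitrogen path, -0.16 e. The two alkene carbons remain. With the methyl-bearing carbon at the substituted nitrogen, the calculation has a charge of -0.03 e on C3 at the transition state of the methyl-bearing carbon at substituted nitrogen path and a charge of -0.32 e on C7. Beside these stand a charge of -0.10 e on C3 at the transition state of the methyl-bearing carbon at terminal nitrogen path and a charge of -0.24 e on C7.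

One pair of barriers remains, from the method used for the geometries. The barrier in electronic energy above the separated molecules at B3LYP-D3(BJ)/def2-SVP in the gas phase on the methyl-bearing carbon at substituted nitrogen path, 7.9 kcal/mol, is lower than that on the methyl-bearing carbon at terminal nitrogen path, 11.6 kcal/mol.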